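`CC[N:4]([SiH3:1])[C:3](C)=[O:2]>>CC/[N:4]=[C:3](\C)[O:2][SiH3:1]`

`C[C:3](=[O:2])[N:4](c1cccnc1)[SiH3:1]>>C/[C:3]([O:2][SiH3:1])=[N:4]\c1cccnc1`

The two reactions drawn here belong to one class: read from left to right, each is a 1,3-shift of a silyl group from nitrogen to oxygen.

A single group separates the two structures: N4 bears an ethyl group in the ethyl member and a 3-pyridyl ring in the 3-pyridyl member. Each reactant is an acetamide whose nitrogen, N4, carries that group and a silyl group, Si1 with its three hydrogens. C3 is the carbonyl carbon; it holds a methyl group, a double bond to O2 and a single bond to N4. The ethyl group is a two-carbon chain attached through its methylene carbon. The 3-pyridyl ring is a six-membered ring of five carbons and one nitrogen, attached through a ring carbon with one ring carbon between it and the ring nitrogen. In both members the Si1-O2 bond forms and the Si1-N4 bond breaks; C3-O2 drops to a single bond and N4-C3 rises to a double bond. The varied group is bonded directly to N4, a reacting atom, and it stays there. Each product is a silyl imidate: Si1 is bonded to O2, O2 to C3, and C3 to N4 through the double bond, with the methyl group still on C3 and the ethyl group or the 3-pyridyl ring on N4.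

No lower barrier is named where the two lie within 1.0 kcal/mol; each structure is optimised at B3LYP-D3(BJ)/def2-SVP, and the harmonic frequencies are computed on it at the same level; the two barriers have the same kind of zero: the reactant at its lowest located minimum; all barriers here come from one level, B3LYP-D3(BJ)/def2-SVP, in the gas phase; to get the zero-point-corrected energy, the harmonic vibrations' zero-point energy is added to the electronic energy.

In electronic energy, the ethyl member has a barrier of 13.6 kcal/mol and the 3-pyridyl member one of 12.0 kcal/mol; between the two lies a gap of 1.6 kcal/mol, the 3-pyridyl member being the lower.

The ethyl member's barrier stands at 13.1 kcal/mol and the 3-pyridyl member's at 12.0 kcal/mol in the zero-point-corrected energy, a gap of 1.1 kcal/mol with the 3-pyridyl member as the lower.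

With the change of the kind of energy the ethyl member's barrier moves by -0.5 kcal/mol and the 3-pyridyl member's by 0.0 kcal/mol; taken as the 3-pyridyl member's barrier less the ethyl member's, the gap is -1.6 kcal/mol in electronic energy and -1.1 kcal/mol in the zero-point-corrected energy, a move of 0.5 kcal/mol.

Taking the counted pairs of the class together, 244 pairs of 171 reactions, barriers move by 0.5 kcal/mol in the median, gaps by 0.2 kcal/mol, each taken without its sign; in eight of ten pairs the gap moves by 0.3 kcal/mol at most; of the 162 pairs whose gap is called in electronic energy, the order in the zero-point-corrected energy is the same in 151, the reverse in none and too close to call in 11; the count takes in this pair too.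

For a further pair of this class, the gap in electronic energy carries over to the zero-point-corrected energy as it is, within 0.3 kcal/mol in eight cases of ten; a single barrier is another matter: its median move, 0.5 kcal/mol, is at least twice the gap's, 0.2 kcal/mol; none of these numbers says how accurate the harmonic treatment is.

Worked on this pair: a move of 0.5 kcal/mol, beyond the allowance of 0.3 kcal/mol; the 3-pyridyl member has the lower barrier in electronic energy and in the zero-point-corrected energy alike: the order holds.

How often such an estimate holds was counted on some computed cases of the class; for further cases it may hold less often.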